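Groups at the reacting atoms, read off the drawing: `C[C:4](C)=[C:5]=O.Cl[C:8]#[CH:3]>>C[C:4]1(C)[C:5](=O)[C:8](Cl)=[CH:3]1`. C4 of the ketene `C[C:4](C)=[C:5]=O` carries two methyl groups and has its double bond to C5. C5 carries nothing but the oxygen, doubly bonded, so this carbon has two double bonds and no substituent of its own. In the alkyne `[CH:3]#[C:8]Cl`, C8 carries a chlorine and C3 carries a hydrogen, and those two carbons share the triple bond. Four carbons take part, then: one with two methyls, one with the carbonyl oxygen, one with chlorine, one with hydrogen.

The step drawn here, read from left to right, is a [2+2] cycloaddition of a ketene with an alkyne to a cyclobutenone.

Now the same thing atom by atom, for my own later use. Two bonds form. C4-C3 joins the methyl-bearing ketene carbon to the hydrogen-bearing alkyne carbon, and C5-C8 joins the carbonyl carbon to the chlorine-bearing alkyne carbon. The labels fix that pairing, so the chlorine ends up on the carbon bonded to the carbonyl carbon, and the hydrogen ends up on the carbon bonded to the carbon with the two methyls. C4-C5 drops to a single bond. C8-C3 goes from a triple bond to a double bond. Neither of these two bonds is lost outright, and every group stays on the atom it started on.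

The product `C[C:4]1(C)[CH:3]=[C:8](Cl)[C:5]1=O` has a four-membered ring, running C4, C5, C8, C3 and back to C4. In it, C4 carries both methyl groups and has four carbon neighbours: the two methyls, C5 and C3. C5 keeps its oxygen as a ring carbonyl and sits between C4 and C8. C8 keeps its chlorine and carries the ring double bond to C3, which keeps its hydrogen. So the ring double bond is attached directly to the carbonyl carbon through C8.

The question for these notes: at the saddle point, how far have C4-C3 and C5-C8 come?

A bond's progress is the share made of its change in Wiberg bond order from end to end of the path; the energies, electronic, in the gas phase, at B3LYP-D3(BJ)/def2-SVP, count from the complex of the two partners. 28.7 kcal/mol up to the saddle point, -47.5 kcal/mol from end to end of the path. The saddle point in numbers: C4-C3 2.91 Å (bond order 0.16) and C5-C8 1.79 Å (bond order 0.49). On the mean the two forming bonds have come 33% of their way at the saddle point; the 39 steps of its class computed alike show a median of 42%, eight of ten between 29% and 46%: this step lies inside that span. Up to a reaction energy of -40.0 kcal/mol, their median, these steps make up the more downhill half, with saddle points at a median of 36%; the other half at 45%: in this class the bonds have come less far at the saddle points of the more downhill steps; this step is of the more downhill half. Three classes, computed alike and ordered by their median reaction energies, each with that median and, behind it, the median of how far the bonds have come at its saddle points: this step's class, 39 steps: -40.0 kcal/mol, 42%; a ring closure of an alpha-diazoimine to a 1,2,3-triazole, 70 steps: -21.4 kcal/mol, 20%; a five-centre loss of nitrous acid from a nitroalkane, 37 steps: +18.9 kcal/mol, 61%. In 0 of every 100 steps of this step's class the bond that stands in C4-C3's place is further along at the saddle point than the one in C5-C8's, in 97 the other way round; in 3 the two are level or no call can be made; in this step C5-C8 is the further along. A next step of this step's class has 13 points to allow for around the class's median: eight of ten or more of its steps keep within that; less far the more downhill that next step is.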